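We start with what the forecaster could see: the structures, the bonds that change, the level, the medium and the question put to it. It saw no number of the calculation. On the board we write the step as drawn: `[c:2]1(N2C(/C(=C\c3ccc(o3)-c3c(cc(c(c3)C)C)[N+]([O-])=O)C(=N2)C)=O)[cH:3][cH:9]c(cc1)C#N.[CH3:5]>>C1(=O)N([C:2]2[C@@H:3]([CH3:5])[CH:9]C(=CC=2)C#N)N=C(C)/C1=C/c1oc(cc1)-c1c(cc(c(c1)C)C)[N+](=O)[O-]`.

As drawn, the step is an attack of a small carbon radical on a ring carbon of a six-membered aromatic ring.

Let us read the drawing. The ring that reacts carries the cyano group and, on C2, the ring nitrogen of the heterocycle. C3 is bonded to C2 and C9 and bears a hydrogen, and C5 is the carbon of the methyl radical. In the product C3-C5 forms and C3 keeps its hydrogen. C2-C3 and C3-C9 are drawn there as single bonds, and the unpaired electron is drawn on C9.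

The forecaster expected the ring to give up its aromatic stabilization early, and it reasoned that the new sigma bond would pay this back only later. That should make a real barrier and an overall release of energy. The forecaster judged that the spin in the adduct would spread over C2, C9 and the ring carbon para to C3. It thought the nitrogen on C2 could give some stabilization to that spin. The cyano group was thought to sit at a node of the spin, with only a mild inductive effect. The forecaster argued that a slightly nucleophilic methyl radical should react a little faster with an electron-poor ring. The forecaster assumed that the neighbouring heterocycle would hinder the approach only slightly. It expected a barrier a little below that of plain benzene. The forecaster thought attraction to the large substrate should lower the value a little further. The forecaster inferred an early transition state from the energy released, and it expected a long forming bond.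

Now we turn to the calculation: barriers count from the isolated molecules, in gas-phase electronic energy.

The neural network potential OrbMol v2 gave both geometries and energies.

Comparing the two sides of the step, we have a reaction energy of -16.8 kcal/mol between the isolated, relaxed molecules of the two sides. The climb to the transition state comes out as a barrier of 7.9 kcal/mol. The blind forecast of 8.0 kcal/mol for the barrier was 0.1 kcal/mol too high. The path was traced from a single initial conformer.

Next comes the geometry around C3. In the ring we find C3-C9 measuring 1.38 Å at the reactant end of the path, C3-C9 measuring 1.41 Å at the saddle and C3-C9 measuring 1.50 Å at the end of the path. On the other side of C3 we read C2-C3 measuring 1.40 Å at the reactant end, C2-C3 measuring 1.42 Å at the saddle point and C2-C3 measuring 1.50 Å at the path's product end. For the forming bond itself, the calculation gives a C3-C5 length of 1.55 Å in the path's last minimum and C3-C5 measuring 2.21 Å in the transition state. The forecast of 2.30 Å for C3-C5 was 0.09 Å too long. The potential mimics ωB97M-V in def2-TZVPD. The energy of the separated reactants was raised by four tenths of a kcal/mol, to agree with DFT on steps of this kind.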